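How does butanal add across this chlorine-bearing ring, and what barrier does each way of adding come to?

Let us start with what the drawings show. The ring is `Cl[C:2]1=[CH:4]C[CH:9]=[CH:6]1`, and its partner is `CCC[CH:1]=[O:8]`. The ring has five atoms, and C4-C2 and C6-C9 are drawn double. Chlorine stands on C2, next to C4, one end of the diene. The other end, C9, has C6 as its neighbour, and C6 carries a hydrogen. A methylene group links C4 to C9. In the aldehyde, C1 carries the propyl group and a hydrogen, and it is double-bonded to O8.

Two orientations are open. The meta orientation is drawn as `Cl[C:2]1=[CH:4]C[CH:9]=[CH:6]1.CCC[CH:1]=[O:8]>>CCC[C@@H:1]1[C@H:4]2C[C@H:9]([CH:6]=[C:2]2Cl)[O:8]1`, with C4-C1 and C9-O8 as the new bonds. The para orientation is drawn as `Cl[C:2]1=[CH:4]C[CH:9]=[CH:6]1.CCC[CH:1]=[O:8]>>CCC[C@H:1]1[C@@H:9]2C[C@@H:4]([C:2](Cl)=[CH:6]2)[O:8]1`, with C9-C1 and C4-O8 as the new bonds. Each orientation comes in an endo and an exo form, which gives four paths. On every path the reacting atoms form a ring of six atoms. Two bonds form, C2-C6 rises to a double bond, and C4-C2, C6-C9 and C1-O8 each drop to a single bond.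

What might one expect from the structures alone? The forecaster reasoned that the chlorine lone pairs would push electron density onto C4. It thought that C4 would be the more nucleophilic end. The forecaster expected that C4 would pair with the electron-poor C1 and C9 with the electron-rich O8. The forecaster argued that the para pairing would bring the oxygen lone pairs close to the chlorine lone pairs, and that both para paths should lie above both meta paths. It reasoned that butanal would have no conjugating group to help an endo arrangement, and that the propyl chain would stay in open space in the exo one. The forecaster expected that exo would lie below endo in each orientation, and that the effect of orientation would be the larger of the two.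

The setting, unless another is named: electronic energy, ωB97M-V/def2-TZVP//B3LYP-D3(BJ)/def2-SVP, the gas phase, with a barrier measured from the separated molecules. As to the four barriers, the blind forecast that the barriers would rise in the order the exo meta path, the endo meta path, the exo para path and the endo para path does not hold: in rising order of the barrier in electronic energy above the separated molecules at ωB97M-V/def2-TZVP//B3LYP-D3(BJ)/def2-SVP in the gas phase: the endo meta path, 20.2 kcal/mol; the exo meta path, 21.6 kcal/mol; the endo para path, 22.9 kcal/mol; the exo para path, 24.2 kcal/mol.

Now let us look at the saddle points themselves. The optimised structures show lengths of 1.97 Å for C4-C1 and 2.07 Å for C9-O8 at the transition state of the endo meta path. Beside these stand lengths of 1.94 Å for C4-C1 and 2.13 Å for C9-O8 at the transition state of the exo meta path. On the other orientation the calculation has lengths of 1.98 Å for C9-C1 and 2.04 Å for C4-O8 at the transition state of the endo para path. The fourth structure has lengths of 1.97 Å for C9-C1 and 2.07 Å for C4-O8 at the transition state of the exo para path.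

Next, the gaps, one pair at a time. The endo meta path is favoured over the exo meta path, of the paths computed: the barrier in electronic energy above the separated molecules at ωB97M-V/def2-TZVP//B3LYP-D3(BJ)/def2-SVP in the gas phase of the exo meta path lies 1.4 kcal/mol above that of the endo meta path. Across the fork, the barrier in electronic energy above the separated molecules at ωB97M-V/def2-TZVP//B3LYP-D3(BJ)/def2-SVP in the gas phase of the endo meta path lies 2.7 kcal/mol below that of the endo para path. For the remaining path, the barrier in electronic energy above the separated molecules at ωB97M-V/def2-TZVP//B3LYP-D3(BJ)/def2-SVP in the gas phase of the exo para path lies 4.0 kcal/mol above that of the endo meta path.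

What do the saddle points look like in terms of bond progress and charge? By bond order is meant the Wiberg bond order in the IAO basis, by charge the IAO charge, at B3LYP-D3(BJ)/def2-SVP. The transition state is central in all four paths. Within the meta pair, at the transition state of the endo meta path, C4-C1 is further along than C9-O8, and at the transition state of the exo meta path, C4-C1 is further along than C9-O8. The two carbonyl atoms carry a charge of 0.16 e on C1 at the transition state of the endo meta path and a charge of -0.48 e on O8. Across the fork, the same pair carries a charge of 0.15 e on C1 at the transition state of the endo para path and a charge of -0.47 e on O8.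

Each path ends in its own product. The product `CCC[C@H]1O[C@H]2C=C(Cl)[C@@H]1C2` comes with a reaction energy on the endo meta path of -12.3 kcal/mol in electronic energy between the separate, relaxed molecules of the two sides at ωB97M-V/def2-TZVP//B3LYP-D3(BJ)/def2-SVP in the gas phase. The product `CCC[C@H]1O[C@@H]2C=C(Cl)[C@H]1C2` comes with a reaction energy on the exo meta path of -11.6 kcal/mol in electronic energy between the separate, relaxed molecules of the two sides at ωB97M-V/def2-TZVP//B3LYP-D3(BJ)/def2-SVP in the gas phase. The product `CCC[C@@H]1O[C@H]2C[C@@H]1C=C2Cl` comes with a reaction energy on the endo para path of -11.2 kcal/mol in electronic energy between the separate, relaxed molecules of the two sides at ωB97M-V/def2-TZVP//B3LYP-D3(BJ)/def2-SVP in the gas phase. The product `CCC[C@H]1O[C@H]2C[C@@H]1C=C2Cl` comes with a reaction energy on the exo para path of -10.9 kcal/mol in electronic energy between the separate, relaxed molecules of the two sides at ωB97M-V/def2-TZVP//B3LYP-D3(BJ)/def2-SVP in the gas phase.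

A second set of barriers belongs beside the first. The calculation also has a 16.5 kcal/mol barrier in electronic energy above the separated molecules at B3LYP-D3(BJ)/def2-SVP in the gas phase on the endo meta path. Next comes a 17.5 kcal/mol barrier in electronic energy above the separated molecules at B3LYP-D3(BJ)/def2-SVP in the gas phase on the exo meta path. Then there is a 19.2 kcal/mol barrier in electronic energy above the separated molecules at B3LYP-D3(BJ)/def2-SVP in the gas phase on the endo para path. The set closes with a 20.5 kcal/mol barrier in electronic energy above the separated molecules at B3LYP-D3(BJ)/def2-SVP in the gas phase on the exo para path.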